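A: Start with `CCO[C:2](=[CH2:8])[CH2:7][O:4][C:5](OC)=[CH2:9]`. C2 carries an ethoxy group and has a double bond to the methylene end C8. C5 carries a methoxy group and has a double bond to the methylene end C9. C7 is a methylene joined to C2 and to O4, and O4 is joined to C5.

B: So the ethoxy and methoxy groups stand on inner atoms of the chain C8, C2, C7, O4, C5, C9, and the two ends carry only hydrogen?

A: Yes. Those two ends are the atoms that meet: C9-C8 forms, and O4-C7 breaks.

B: What happens along the rest of the chain?

A: C5-O4 rises to a double bond and C9-C5 drops to a single bond. C7-C2 rises to a double bond and C2-C8 drops to a single bond. The product is `[CH2:7]=[C:2]([CH2:8][CH2:9][C:5](=[O:4])OC)OCC`, with an ester group at C5 and the ethoxy group still on C2.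

B: Every bond is the same on both sides of the comparison. Where is the fork?

A: The fork lies in the shape. The change on both paths is `CCO[C:2](=[CH2:8])[CH2:7][O:4][C:5](OC)=[CH2:9]>>CCO[C:2]([CH2:8][CH2:9][C:5](OC)=[O:4])=[CH2:7]`, and in both the reacting atoms form a ring of six atoms at the transition state. One path goes through a chair, the other through a boat.

B: What would one expect from the structures alone?

A: The forecaster reasoned that the chair would keep the two ends staggered. It expected that the boat would force eclipsing and that it would bring C2 and C5 face to face. The forecaster thought that the ethoxy and methoxy groups would then add repulsion in the boat. It judged that neither end would offer the boat any relief. The forecaster expected that the chair path would have the lower barrier. Barriers are counted from the reactant at its lowest located minimum; unless something else is named they are given in electronic energy, in the gas phase, at ωB97M-V/def2-TZVP//B3LYP-D3(BJ)/def2-SVP. The blind forecast that the chair path would have the lower barrier does not hold: the barrier in electronic energy above the reactant at its lowest located minimum at ωB97M-V/def2-TZVP//B3LYP-D3(BJ)/def2-SVP in the gas phase on the boat path, 30.8 kcal/mol, and that on the chair path, 30.8 kcal/mol, are about the same.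

B: How far apart do the two barriers lie?

A: The barrier in electronic energy above the reactant at its lowest located minimum at ωB97M-V/def2-TZVP//B3LYP-D3(BJ)/def2-SVP in the gas phase of the chair path and that of the boat path lie 0.0 kcal/mol apart, which counts as about the same. The chair path and the boat path lie too close to name a winner.

B: Then let us look at the two saddle points themselves. What do they have in common?

A: By bond order is meant the Wiberg bond order in the IAO basis, by charge the IAO charge, at B3LYP-D3(BJ)/def2-SVP. The transition state is early in both paths. The two paths are about the same in the mean share of their change in bond order that the two forming and breaking bonds have made, the charge on C9, the charge on O4 and the synchronicity, all at the transition state.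

B: Take the forming bond C9-C8 and the breaking bond O4-C7. Where does each path have them?

A: O4-C7 is further along than C9-C8 at the chair transition state, and O4-C7 is further along than C9-C8 at the boat transition state.

B: Where do the two structures differ, then?

A: Look at C8, one of the two atoms that meet. The charge on C8 at the chair transition state, -0.27 e, is more positive than that at the boat transition state, -0.30 e.

B: And C7, the atom that O4 parts from?

A: The calculation has -0.16 e on C7 at the chair transition state, and beside it -0.14 e on C7 at the boat transition state.

B: Both paths lead to the same drawn product. What does the reaction energy come to on each?

A: The reaction energy in electronic energy between the separate, relaxed molecules of the two sides at ωB97M-V/def2-TZVP//B3LYP-D3(BJ)/def2-SVP in the gas phase on the boat path, -37.9 kcal/mol, and that on the chair path, -37.9 kcal/mol, are about the same.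

B: And at B3LYP-D3(BJ)/def2-SVP, the level of the geometries?

A: The barrier in electronic energy above the reactant at its lowest located minimum at B3LYP-D3(BJ)/def2-SVP in the gas phase on the boat path, 23.7 kcal/mol, is lower than that on the chair path, 24.9 kcal/mol.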